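What would somebody see first in `N[CH2:2][C:8](N)(C[CH:3]=[O:9])[OH:4]` set beside `N[CH2:2][CH:3](C[C:8](N)=[O:4])[OH:9]`? The forecaster thought of a carbon shift tied to a proton shift. The drawn structures show that much to anyone: C2-C8 breaks and C3-C2 forms, while O4-H4 breaks and O9-H4 forms. In the reactant C8 carries an amino group, a hydroxyl group and two carbon neighbours. In the product the same carbon is the carbonyl carbon of an amide, and C3 carries the hydroxyl group.

How high should the barrier be? The forecaster reasoned that the aminomethyl carbon would have to swing over the intervening methylene group in a cramped arrangement. It reasoned that an alkyl carbon with no lone pair should need its old bond largely broken before the new one counts for much. The forecaster held that the amino group on C8 would help by feeding the forming carbonyl, and that the arriving proton would quench the developing alkoxide. It thought that neither aid would remove the awkwardness of the carbon shift, so a costly step was expected despite a product expected to be the more stable side.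

How stretched should the breaking carbon-carbon bond be? The forecaster expected it to be somewhat beyond the middle of its breaking. Where should the proton sit? The forecaster argued that amide formation would pull density toward O4 and release H4 early, so the proton should stand closer to O9 than to O4. What would the saddle point look like as a whole? The forecaster judged that the difficult carbon shift and the favourable energy balance would offset each other, so a central transition state was expected.

Now the calculation. What has to be known first is where the reacting atoms stand, and they form a ring of six atoms at the saddle point. For the four distances the calculation gives C3-C2 at 2.27 Å and O9-H4 at 1.67 Å and C2-C8 at 2.32 Å and O4-H4 at 1.01 Å at the transition state.

Distances alone do not say how much bonding is left, and a measure is needed for that: charges are IAO charges and bond orders are Wiberg bond orders in the IAO basis, at B3LYP-D3(BJ)/def2-SVP on the data set's geometries. On the two carbon-carbon bonds the calculation finds that C2-C8 has made 69% of its change in bond order at the transition state, and that C3-C2 has made 33% of its change in bond order. On the proton it finds that O4-H4 has made 16% of its change in bond order, and that O9-H4 has made 14% of its change in bond order. Over all four, the four forming and breaking bonds have made 33% of their change in bond order on average. Where does the charge sit on the migrating carbon and on the carbon it departs from? The calculation gives a charge of -0.36 e on C2 and a charge of 0.43 e on C8.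

What has to be fixed before any energy is quoted? The convention: the level is B3LYP-D3/TZVP in the gas phase and the energies are given in electronic energy, unless something else is named; a barrier is counted from the reactant as the data set optimised it on its own. The energies are the RGD1 data set's own, at B3LYP-D3/TZVP; the set assigned the saddle point to this reaction with a trained classifier and reports no path followed from it at a DFT level; bond orders and charges are ours, at B3LYP-D3(BJ)/def2-SVP on the data set's geometries. For the climb the calculation gives a barrier of 50.5 kcal/mol in electronic energy at B3LYP-D3/TZVP in the gas phase (above the reactant as the data set optimised it on its own). For the balance between the two sides it gives a reaction energy of -20.6 kcal/mol in electronic energy at B3LYP-D3/TZVP in the gas phase (between the molecules of the two sides, each as the data set optimised it on its own). The way back has a reverse barrier of 71.2 kcal/mol in electronic energy at B3LYP-D3/TZVP in the gas phase (above the product as the data set optimised it on its own).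

What became of each guess? On the height: the blind forecast of 48.0 kcal/mol for the barrier in electronic energy at B3LYP-D3/TZVP in the gas phase (above the reactant as the data set optimised it on its own) came out 2.5 kcal/mol too low. On the breaking carbon-carbon bond: the blind forecast of 2.15 Å for C2-C8 at the transition state came out 0.17 Å too short. On the proton's new bond: the forecast of 1.25 Å for O9-H4 came out 0.42 Å too short. On the look of the saddle point: the blind forecast that the transition state would be central does not hold: the saddle point is early.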